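Both reactants carry the same skeleton, read off the drawn structures `C[NH:6][CH2:5][N:3](C)[CH:1]=O` and `C[NH:6][CH2:5][N:3](O)[CH:1]=O`. A methylene carbon, C5, sits between two nitrogen atoms, N3 and N6. N6 bears a methyl group and a hydrogen; N3 bears the formyl carbon C1 and one further group. That further group is the only thing changed: methyl in one member, hydroxy in the other. It stands directly on N3, an atom that gives up one bond and takes part in a new double bond. Between reactant and products, N6-C1 forms, N3-C1 breaks and C5-N6 breaks, while C5-N3 rises to a double bond. The four reacting atoms make a four-membered ring at the saddle point. The products are `CNC=O` in both cases, with `C=NC` from the methyl member and `C=NO` from the hydroxy member.

The forecaster reasoned that a methyl group would leave N3 strongly tied to the formyl carbon and thus reluctant to depart. It reasoned that a hydroxy group would pull electron density inductively, weaken that tie, make C1 a readier target for N6 and make N3 a better leaving group. The forecaster argued that the oxygen lone pairs would also stabilise the developing double bond to N3. An attractive contact between the hydroxy hydrogen and the formyl oxygen was expected to stabilise the reactant, so the advantage should be moderate.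

As to convention, what follows is electronic energy at B3LYP-D3/TZVP in the gas phase wherever nothing else is named, with each barrier counted from the reactant as the data set optimised it on its own. The energies are the RGD1 data set's own, at B3LYP-D3/TZVP; the set assigned each saddle point to its reaction with a trained classifier and reports no path followed from any of them at a DFT level; bond orders and charges are ours, at B3LYP-D3(BJ)/def2-SVP on the data set's geometries. On which member has the advantage: the blind forecast that the hydroxy member would have the lower barrier holds: the barrier in electronic energy at B3LYP-D3/TZVP in the gas phase (above the reactant as the data set optimised it on its own) for the methyl member, 62.1 kcal/mol, is higher than that for the hydroxy member, 55.5 kcal/mol. For the difference the calculation gives that the barrier in electronic energy at B3LYP-D3/TZVP in the gas phase (above the reactant as the data set optimised it on its own) of the hydroxy member lies 6.6 kcal/mol below that of the methyl member. On its size: the blind forecast of 3.0 kcal/mol for the gap by which the hydroxy member would lie below the other, both barriers taken in electronic energy at B3LYP-D3/TZVP in the gas phase (above the reactant as the data set optimised it on its own), came out 3.6 kcal/mol too small.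

The two saddle points can now be set side by side, and the bond orders are of Wiberg's kind, in the IAO basis, at B3LYP-D3(BJ)/def2-SVP on the data set's geometries. The varied group stands on N3. The bond to ask about next is N3-C1, for which the share of its change in bond order that N3-C1 has made at the transition state of the hydroxy member, 72%, is larger than that at the transition state of the methyl member, 63%. Within the methyl member, at the transition state of the methyl member, N3-C1 and N6-C1 are about equally far along. The other breaking bond is C5-N6: C5-N6 has made 50% of its change in bond order at the transition state of the methyl member, and C5-N6 has made 45% of its change in bond order at the transition state of the hydroxy member. Beyond these, the two members are about the same in the mean share of their change in bond order that the three forming and breaking bonds have made and the share of its change in bond order that N6-C1 has made, all at the transition state. How evenly the bonds change is given by a synchronicity of 0.93 at the transition state of the methyl member and a synchronicity of 0.88 at the transition state of the hydroxy member. On position, the transition state is central in both members. What remains is the product side, where the reaction energy in electronic energy at B3LYP-D3/TZVP in the gas phase (between the molecules of the two sides, each as the data set optimised it on its own) for the hydroxy member, 5.8 kcal/mol, is lower than that for the methyl member, 16.2 kcal/mol.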